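In `C1C[C:4](=[O+:2][O-:3])C1.C1CC1C[OH:8]>>C1C[C:4]([O:2][OH:3])([O:8]CC2CC2)C1`, the bonds to be made are C4-O8 and O3-H8, and the bond to be broken is O8-H8. As drawn, from left to right, this step is an addition of the O-H bond of a single water or alcohol molecule across a carbonyl oxide, computed in the gas phase. The left-hand partner is the carbonyl oxide of cyclobutanone, `[O-:3][O+:2]=[C:4]1CCC1`. Its C4 is a member of a four-membered carbon ring and carries a double bond to O2; O2 bears the formal positive charge and is singly bonded to O3, which bears the formal negative charge. The alcohol is cyclopropylmethanol, `[OH:8]CC1CC1`: its O8 holds H8 and a methylene group, and that methylene group stands on a three-membered carbon ring. The product side shows one neutral molecule, `[OH:3][O:2][C:4]1([O:8]CC2CC2)CCC1`, a hydroperoxide with an ether oxygen on the same carbon. H8 passes from O8 to O3, and O3 becomes the hydroxyl end of the hydroperoxy group. O8 now links C4 to the methylene group. C4-O2 drops to a single bond, and the formal charges on O2 and O3 are gone. In the product C4 has four single bonds, two of them to ring carbons, one to O2 and one to O8. The geometries come from B3LYP-D3(BJ)/def2-SVP and stay the same at both levels; a reaction energy is the difference between the separate, relaxed molecules of the two sides; the comparison is of electronic energies in the gas phase. This step's reaction energy reads -45.8 kcal/mol at B3LYP/def2-SVP and -52.0 kcal/mol at B3LYP-D3(BJ)/def2-SVP; that is a shift of -6.2 kcal/mol. Within the class, over 124 counted steps, the same change of level shifts the reaction energy by -4.9 kcal/mol in the median, by -6.9 kcal/mol to -2.9 kcal/mol in eight of ten; this step is among those counted and lies inside that span. As to a further step of the class, take 4.9 kcal/mol off the value at B3LYP/def2-SVP, and the result estimates that step's reaction energy at B3LYP-D3(BJ)/def2-SVP; 2.0 kcal/mol is the margin, that span's farthest reach from its median; the margin is on the shift between the two levels alone, not on how accurate either level is. For this step the rule yields -45.8 kcal/mol less 4.9 kcal/mol, that is -50.7 kcal/mol; the calculation at B3LYP-D3(BJ)/def2-SVP has -52.0 kcal/mol, a gap of 1.3 kcal/mol, inside the margin; the rule aside, 6.2 kcal/mol separates the value at B3LYP/def2-SVP from the value at B3LYP-D3(BJ)/def2-SVP.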